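Faced with `C[N-:7][N+:3]#[C:2]c1ccc(F)cc1.c1csc([C:4]#[CH:9])c1>>C[n:7]1[n:3][c:2](-c2ccc(F)cc2)[cH:9][c:4]1-c1cccs1`, the forecaster thought at once of the new ring of five atoms.

The step drawn here, read from left to right, is a 1,3-dipolar cycloaddition of a nitrile imine to an alkyne.

Partner A is `C[N-:7][N+:3]#[C:2]c1ccc(F)cc1`, which bears C2, N3 and N7, and partner B is `[CH:9]#[C:4]c1cccs1`, which bears C4 and C9. In partner A the chain runs from C2 through N3 to N7, with a positive charge drawn on N3 and a negative charge on N7. C2 carries the fluorophenyl group and N7 carries the methyl group. In partner B a triple bond joins C4 and C9. C4 carries the thiophene ring and C9 carries only hydrogen. The new bonds are C2-C9 and N7-C4, and the product ring holds C2, N3, N7, C4 and C9.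

Where on the path should the saddle point sit? The forecaster reasoned that closing this ring should release a large amount of energy. It concluded that the transition state should stand early and that the ring should still be open there.

What should the two contacts look like at that point? The forecaster judged C2 to be the open end of partner A. It reasoned that C9 should be the unsubstituted and electrophilic end of partner B. It also pictured the methyl group and the thiophene ring meeting only at a late stage. The forecaster expected C2-C9 to be the tighter contact and N7-C4 the looser one, with a clear difference between them.

How high should the barrier be? The forecaster thought the cost of bending two linear partners would be moderate. It reasoned that bringing two molecules together would add a heavy price in entropy. It argued that the fluorophenyl group and the thiophene ring would form a matched pair, and that this pairing would keep the frontier gap small. The forecaster concluded that these costs would settle the free energy of activation.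

What does the path look like? The path runs in one stage. The optimised saddle point has C2-C9 at 2.32 Å at the transition state. The forecast of 2.20 Å for C2-C9 was 0.12 Å too short, which counts as a hit. At the nitrogen end the same structure has N7-C4 at 2.54 Å. The forecast of 2.70 Å for N7-C4 was 0.16 Å too long. The finished ring has C2-C9 at 1.42 Å at the product end of the path and N7-C4 at 1.37 Å.

How far have the bonds come at the saddle point? The charges are IAO charges and the bond orders are of Wiberg's kind, in the IAO basis, at B3LYP-D3(BJ)/def2-SVP. The calculation finds a bond order of 0.23 for C2-C9 at the transition state and a bond order of 0.15 for N7-C4. Elsewhere in the ring stand a bond order of 1.48 for N3-N7, a bond order of 2.05 for C2-N3 and a bond order of 2.55 for C9-C4. C2-C9 has covered 17% of the way to its product bond order, and N7-C4 has covered 12% of the way to its product bond order. On average the two forming bonds stand at 15% of their change in bond order. The ring closure has a synchronicity of 0.84 at the transition state. The blind forecast that the transition state would be early holds: the saddle point is early.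

Does charge pass between the partners on the way up? Partner A has given up 0.09 e of charge at the transition state, and partner B has taken up 0.09 e of charge at the transition state.

What remains is the energy. The level is ωB97X-D/def2-TZVP//B3LYP-D3(BJ)/def2-SVP in the gas phase and the energies are given in free energy (harmonic, 1 M), unless something else is named; a barrier is counted from the separated molecules. Between the two sides of the step the calculation places a reaction energy of -94.3 kcal/mol in free energy (harmonic, 1 M) between the separate, relaxed molecules of the two sides at ωB97X-D/def2-TZVP//B3LYP-D3(BJ)/def2-SVP in the gas phase.

Next comes the price of reshaping the partners: the electronic distortion energy of partner A at B3LYP-D3(BJ)/def2-SVP in the gas phase, 8.8 kcal/mol, is larger than that of partner B, 5.7 kcal/mol. Set against it is an electronic interaction energy of -12.1 kcal/mol between the two distorted partners at the transition state at B3LYP-D3(BJ)/def2-SVP in the gas phase. For the frontier orbitals, the gap from the HOMO of partner A to the LUMO of partner B at B3LYP-D3(BJ)/def2-SVP, 4.7 eV, and the gap from the HOMO of partner B to the LUMO of partner A at B3LYP-D3(BJ)/def2-SVP, 4.8 eV, are about the same.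

Finally, the barrier itself. Keeping the structures of the saddle point and of the minima on both sides as B3LYP-D3(BJ)/def2-SVP gave them, the barrier in free energy (harmonic, 1 M) above the separated molecules in the gas phase is 13.3 kcal/mol at B3LYP-D3(BJ)/def2-SVP, 18.6 kcal/mol at M06-2X/def2-TZVP, 17.7 kcal/mol at ωB97M-V/def2-TZVP, 17.6 kcal/mol at ωB97X-D/6-311+G(d,p) and 19.0 kcal/mol at ωB97X-D/def2-TZVP. The blind forecast of 22.0 kcal/mol for the barrier in free energy (harmonic, 1 M) above the separated molecules at ωB97X-D/def2-TZVP//B3LYP-D3(BJ)/def2-SVP in the gas phase was 3.0 kcal/mol too high.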